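What happens to the bonds of this enol ester as the reaction runs from left to right, and how high is its barrier?

Start with the groups that the drawing puts on and next to the reacting atoms: `CC[C:8](=[O:5])/[CH:4]=[C:2](/C)[O:1][C:6](=O)c1ccoc1>>CC/[C:8]([O:5][C:6](=O)c1ccoc1)=[CH:4]/[C:2](C)=[O:1]`. As drawn, from left to right, this step is a 1,5-shift of an acyl group between the two oxygens of an enol ester of a 1,3-dicarbonyl compound.

In the reactant, C2 carries a methyl group and O1, and it is double-bonded to C4. C4 bears one hydrogen and links C2 to C8. C8 is a ketone carbon: it bears an ethyl group, and its double bond goes to O5. As drawn, O1 and C8 stand on the same side of the C4-C2 double bond. O1 is the ester oxygen, and its other neighbour is C6, the carbonyl carbon of the acyl group. C6 has its own carbonyl oxygen and a bond to a furan ring, a ring of five atoms with one oxygen. That ring is attached through a carbon with no bond to the ring oxygen. The chain O1, C2, C4, C8, O5 therefore joins the oxygen that holds C6 on the left to the oxygen that holds it on the right.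

Now the bonds. O5-C6 forms and O1-C6 breaks. C2-O1 rises to a double bond and C4-C2 drops to a single bond. C8-C4 rises to a double bond and O5-C8 drops to a single bond. The carbonyl oxygen on C6 and the furan ring take no part in these changes.

What is new in the product is the ester at O5, which stands on the same side of the new double bond as C2, while C2 is now a ketone carbon bearing its methyl group.

Gas phase, electronic energies, barriers from the reactant at its lowest located minimum; the geometries come from B3LYP-D3(BJ)/def2-SVP. The barrier of this step: 16.4 kcal/mol at B3LYP-D3(BJ)/def2-SVP; 16.4 kcal/mol at B3LYP-D3(BJ)/def2-TZVP; the move, 0.0 kcal/mol. Its class, 160 steps computed alike, has a median of -0.1 kcal/mol for that change, with eight of ten from -0.5 kcal/mol to +0.7 kcal/mol: this step lies inside that span. A small median move, -0.1 kcal/mol: on a next step of this class computed alike allow for 0.8 kcal/mol around the barrier at B3LYP-D3(BJ)/def2-SVP with the median added: so near the sum came to the barrier at B3LYP-D3(BJ)/def2-TZVP in eight of ten or more of these steps. On this step itself 16.4 kcal/mol with the median added gives 16.3 kcal/mol, 0.1 kcal/mol from the 16.4 kcal/mol at B3LYP-D3(BJ)/def2-TZVP: within that allowance.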